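The forecaster reasoned that the step takes one hydrogen from each end of a chain of carbon atoms and closes a ring within that chain. The structures as drawn show the frame of that thought. The reactant `CC#C[C@H]1CN1` carries a methyl-capped alkyne on one carbon of an aziridine ring, and the labelled form `N1[C@@H]([C:3]#[C:1][CH3:8])[CH2:6]1` names the atoms that react. H8 sits on the methyl carbon C8, and H6 sits on the ring carbon C6. In the products, `[CH2:8]=[C:1]=[C:3]1[C@H:6]2N[C@@H]12` and `[H][H]`, the bond C8-H8 breaks, C6-H6 breaks, H8-H6 forms and C3-C6 forms. The reacting atoms C6, C3, C1, C8, H8 and H6 make up a ring of six at the transition state. The new bond C3-C6 closes a second three-membered ring that shares an edge with the aziridine, and the alkyne of the reactant is drawn as an allene in the product.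

The forecaster argued that two fused three-membered rings with an allene attached to one ring carbon should be costly to build. It reasoned that the reaction would therefore run strongly against the energy gradient. From this the forecaster concluded that the transition state should look like the product side of the path. It expected both bonds to hydrogen to be stretched at that point, and it expected C3-C6 to be drawn within bonding range without having reached its final length. The forecaster thought that the ring nitrogen might steady C6 somewhat while its hydrogen leaves, and that the alkyne could spread part of the reorganisation over C1 and C8. In the forecaster's view neither effect would offset the cost of the new ring. The barrier was expected to stand above that of ordinary eliminations of dihydrogen.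

The geometry comes next. The calculation places the saddle point at 0.90 Å for H8-H6 and 1.86 Å for C3-C6 and 1.66 Å for C6-H6 and 1.77 Å for C8-H8 at the transition state. For reference, the calculation gives C8-H8 at 1.10 Å at the reactant end of the path and C6-H6 at 1.10 Å. At the other end it gives C3-C6 at 1.47 Å at the product end of the path and H8-H6 at 0.76 Å. Between the two bonds to hydrogen, C8-H8 at the transition state, 1.77 Å, is longer than C6-H6, 1.66 Å.

How far each bond has changed is a question for the bond orders. Here the charges are IAO charges and the bond orders are of Wiberg's kind, in the IAO basis, at B3LYP-D3(BJ)/def2-SVP. By this count C8-H8 stands at 73% of its change in bond order at the transition state, and C6-H6 stands at 69% of its change in bond order. For the forming bonds, H8-H6 stands at 64% of its change in bond order, and C3-C6 stands at 48% of its change in bond order. Over the set, the four forming and breaking bonds have made 63% of their change in bond order on average. The carbon chain between the reacting ends takes part as well: the calculation gives C1-C3 with a bond order of 2.20 and C8-C1 with a bond order of 1.55. As to the course of events, the path runs in one stage, and the calculation assigns a synchronicity of 0.92 at the transition state. The hydrogen atoms also change in charge: the calculation gives a charge of 0.16 e on H8 at the reactant end of the path and a charge of -0.03 e on H8 at the transition state.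

The energies answer the remaining question. For these, the level is ωB97M-V/def2-TZVP//B3LYP-D3(BJ)/def2-SVP in the gas phase and the energies are given in electronic energy, unless something else is named; a barrier is counted from the minimum at the reactant end of the path. The calculation gives a reaction energy of 69.2 kcal/mol in electronic energy between the minima at the two ends of the path at ωB97M-V/def2-TZVP//B3LYP-D3(BJ)/def2-SVP in the gas phase. The height of the saddle point depends on the method used: on this one geometry the barrier in electronic energy above the minimum at the reactant end of the path in the gas phase comes to 105.8 kcal/mol at B3LYP-D3(BJ)/def2-SVP, 112.6 kcal/mol at M06-2X/def2-TZVP and 113.2 kcal/mol at ωB97M-V/def2-TZVP.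

The guesses can now be taken one at a time. On the place of the saddle point along the path, the blind forecast that the transition state would be late holds: the transition state is late. On the closing carbon-carbon bond, the blind forecast of 1.95 Å for C3-C6 at the transition state came out 0.09 Å too long, which counts as a hit. On the bond from the methyl carbon to its hydrogen, the forecast of 1.50 Å for C8-H8 came out 0.27 Å too short. On the energy, the blind forecast of 78.0 kcal/mol for the barrier in electronic energy above the minimum at the reactant end of the path at ωB97M-V/def2-TZVP//B3LYP-D3(BJ)/def2-SVP in the gas phase came out 35.2 kcal/mol too low.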